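Let us put the reactant on the board, `C1[C@@H]2[C@H]1[O:9][CH2:3][O:5]2`, and look at what sits around the reacting carbon. C3 is a methylene carbon held between two ring oxygens, O9 on one side and O5 on the other, and it carries the two hydrogens H3a and H3b. The two oxygens are each bonded to a carbon of a cyclopropane, so a five-membered ring and a three-membered ring share an edge. On the product side we draw `C1[C@@H]2[C@H]1[O+:9]=[C-:3][O:5]2` and `[H][H]`. C3-H3a breaks, C3-H3b breaks, and H3a-H3b forms. The carbon that stays in the ring has no hydrogen any more, and it is drawn with a formal negative charge next to a positively charged O9. At the transition state the three atoms C3, H3a and H3b make up a ring.

What would somebody say who has only this drawing? The forecaster reasoned that two carbon-hydrogen bonds would have to be given up before the new bond between the hydrogens pays anything back. It thought that the lone pairs of the two oxygens should soften this cost, so that the barrier would come out below that of an unassisted extrusion but still very large. The forecaster pictured the hydrogens leaving unevenly, with H3a expected to detach and swing toward H3b while H3b would stay bound for longer. The forecaster argued that the step should cost energy overall, so the transition state should look like the products. It expected a single saddle on the way, and it expected no intermediate.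

Now we walk along the path. We write two conventions in the corner of the board: what follows is electronic energy at B3LYP-D3(BJ)/def2-SVP in the gas phase wherever nothing else is named, with each barrier counted from the minimum at the reactant end of the path, and by bond order is meant the Wiberg bond order in the IAO basis.

We stop at the top of the climb and look at the triangle of C3, H3a and H3b: at 32% of the stretch of the path in which the bonds change the electronic energy at B3LYP-D3(BJ)/def2-SVP in the gas phase is 79.8 kcal/mol above the minimum at the reactant end of the path, with H3a-H3b at 1.14 Å (bond order 0.22), C3-H3a at 1.79 Å (0.57), C3-H3b at 1.16 Å (0.70). As to where that top sits, the transition state lies at 32% of the stretch of the path in which the bonds change. The blind forecast that the transition state would be late does not hold: judged by how far the bond changes have come, the transition state is early.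

How high is it? Along this path the calculation gives a barrier of 79.8 kcal/mol in electronic energy above the minimum at the reactant end of the path at B3LYP-D3(BJ)/def2-SVP in the gas phase. A single point on the same geometry yields a barrier of 84.8 kcal/mol in electronic energy above the minimum at the reactant end of the path at ωB97M-V/def2-TZVP//B3LYP-D3(BJ)/def2-SVP in the gas phase. On the height, then: the blind forecast of 82.0 kcal/mol for the barrier in electronic energy above the minimum at the reactant end of the path at B3LYP-D3(BJ)/def2-SVP in the gas phase lies 2.2 kcal/mol over the calculated value.

Which of the three bonds moves when? We can ask each bond where its midpoint lies. For the two bonds to carbon, C3-H3a reaches half of its change at 39% of the stretch of the path in which the bonds change, and C3-H3b reaches half of its change at 45% of that stretch. For the bond between the hydrogens, H3a-H3b reaches half of its change at 47% of that stretch. Regarding the sequence of the two carbon-hydrogen bonds, the blind forecast that C3-H3a would change before C3-H3b along the path has the numbers leaning for it: they put C3-H3a ahead, though not by enough on every measure for a firm call.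

Next we go to the product end of the stretch and look at the distance of the two hydrogens from C3 and from each other: at 96% of the stretch of the path in which the bonds change the electronic energy at B3LYP-D3(BJ)/def2-SVP in the gas phase is 52.4 kcal/mol above the minimum at the reactant end of the path, with H3a-H3b at 0.77 Å (bond order 0.92), C3-H3a at 2.60 Å (0.05), C3-H3b at 1.97 Å (0.07).

What remains is the shape of the profile between these points. The blind forecast that the path would run in one stage holds: the path has a single stage.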